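The bonds to make in `CC(=O)/[CH:7]=[N+:1](\C)[CH2-:9].CO[CH:5]=[CH2:4]>>CO[C@H:5]1[CH2:9][N:1](C)[C@H:7](C(C)=O)[CH2:4]1` are C7-C4 and C9-C5. The step drawn here, read from left to right, is a 1,3-dipolar cycloaddition of an azomethine ylide to an alkene. The ylide is `CC(=O)/[CH:7]=[N+:1](\C)[CH2-:9]`, a chain of three atoms: C7, N1 and C9. C7 bears one hydrogen and an acetyl group and is drawn with a double bond to N1. N1 carries a methyl group and the formal plus charge. C9 is a methylene end with the formal minus charge. The alkene is `CO[CH:5]=[CH2:4]`: C4 is a methylene end with two hydrogens, and C5 bears one hydrogen and the methoxy group. The C4-C5 double bond drops to a single bond, as does the C7-N1 double bond. The product, `CO[C@H:5]1[CH2:9][N:1](C)[C@H:7](C(C)=O)[CH2:4]1`, is a five-membered ring of N1, C7, C4, C5 and C9 with no formal charges; C7 now bears the acetyl group inside a saturated ring, C5 bears the methoxy group, N1 is a tertiary amine nitrogen with its methyl group, and C7 and C5 are stereocentres. The transition state of this step is exo, with methoxy as the reference group, and s-cis at the carbonyl group on C7.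

In the steps of this class two molecules meet at the saddle point; either barrier is a height above the separated molecules; energies, harmonic frequencies and geometries are from B3LYP-D3(BJ)/def2-SVP, each gas ideal, 1 atm, 298.15 K. The Gibbs free energy of activation is the electronic barrier plus the changes in zero-point energy and thermal enthalpy, plus the entropy term, which is minus the temperature times the change in entropy. The electronic barrier of this step, 5.5 kcal/mol, becomes 18.3 kcal/mol in free energy: the correction amounts to +12.8 kcal/mol. Two molecules become one unit at the saddle point, so free motion turns into vibration: the entropy term alone comes to +12.3 kcal/mol. With 170 of the class's steps counted the median correction is +14.3 kcal/mol; four in five range from +13.3 kcal/mol to +15.2 kcal/mol; the step told here lies under that range. To estimate a further step of this class, add 14.3 kcal/mol to its electronic barrier and expect to be within 1.0 kcal/mol, as for at least four in five counted steps. Here: 5.5 kcal/mol plus 14.3 kcal/mol makes 19.8 kcal/mol, against 18.3 kcal/mol computed: 1.5 kcal/mol apart, outside the margin.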